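I start with what is drawn. In `COCC[S:8]C` the sulfur S8 carries a methyl group and a two-carbon chain that ends in a methoxy group. In `C[CH:4](C)[Cl:5]` the carbon C4 carries two methyl groups, one hydrogen and the chlorine Cl5. The whole reaction reads `COCC[S:8]C.C[CH:4](C)[Cl:5]>>COCC[S@@+:8](C)[CH:4](C)C.[Cl-:5]`. The step drawn here, read from left to right, is a bimolecular alkylation of a sulfide by an alkyl halide to a sulfonium salt. I can name the changes: S8-C4 forms and C4-Cl5 breaks. In the product S8 holds three carbons: the methyl group, the chain and C4. It bears a positive formal charge, and Cl5 leaves as the chloride ion.

Now the questions. How high is the barrier of this step? Which number do I mean when I say "the barrier"? How far does that number move with the kind of energy, with the level, with the medium? And where does the step end up?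

I fix my convention. Barriers are counted from the separated molecules; unless something else is named they are given in electronic energy, in a conductor-like polarizable continuum model of acetonitrile, at ωB97M-V/def2-TZVP//B3LYP-D3(BJ)/ma-def2-SVP (with p functions on hydrogen); the geometries were optimised in that medium too. On that footing the step has a 24.7 kcal/mol barrier in electronic energy above the separated molecules at ωB97M-V/def2-TZVP//B3LYP-D3(BJ)/ma-def2-SVP (with p functions on hydrogen) in a conductor-like polarizable continuum model of acetonitrile.

That is my starting number, and I go through the kinds of energy one at a time. Zero-point energy is my next stop, and here the step shows a 24.3 kcal/mol barrier in electronic energy with zero-point energy above the separated molecules at ωB97M-V/def2-TZVP//B3LYP-D3(BJ)/ma-def2-SVP (with p functions on hydrogen) in a conductor-like polarizable continuum model of acetonitrile.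

The enthalpy of activation is the difference in enthalpy between the saddle point and the starting molecules, the heat taken up at constant pressure on reaching the saddle point. For this step I write down a 24.9 kcal/mol barrier in enthalpy above the separated molecules at ωB97M-V/def2-TZVP//B3LYP-D3(BJ)/ma-def2-SVP (with p functions on hydrogen) in a conductor-like polarizable continuum model of acetonitrile.

The calculation puts the step at a 34.4 kcal/mol barrier in free energy (harmonic, 1 atm) above the separated molecules at ωB97M-V/def2-TZVP//B3LYP-D3(BJ)/ma-def2-SVP (with p functions on hydrogen) in a conductor-like polarizable continuum model of acetonitrile. Now I change the treatment of the low modes, and I note a 36.1 kcal/mol barrier in free energy (low modes after Grimme, 1 atm) above the separated molecules at ωB97M-V/def2-TZVP//B3LYP-D3(BJ)/ma-def2-SVP (with p functions on hydrogen) in a conductor-like polarizable continuum model of acetonitrile.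

The standard state comes last. With harmonic modes the step has a 32.5 kcal/mol barrier in free energy (harmonic, 1 M) above the separated molecules at ωB97M-V/def2-TZVP//B3LYP-D3(BJ)/ma-def2-SVP (with p functions on hydrogen) in a conductor-like polarizable continuum model of acetonitrile. With the low modes treated as before, I arrive at a 34.2 kcal/mol barrier in free energy (low modes after Grimme, 1 M) above the separated molecules at ωB97M-V/def2-TZVP//B3LYP-D3(BJ)/ma-def2-SVP (with p functions on hydrogen) in a conductor-like polarizable continuum model of acetonitrile.

I keep the geometries and change the level. The barrier in electronic energy above the separated molecules in a conductor-like polarizable continuum model of acetonitrile, always with the saddle point and the minima on both sides as optimised at B3LYP-D3(BJ)/ma-def2-SVP (with p functions on hydrogen), comes to 14.8 kcal/mol at B3LYP-D3(BJ)/ma-def2-SVP (with p functions on hydrogen), 17.9 kcal/mol at B3LYP-D3(BJ)/def2-TZVP, 25.7 kcal/mol at M06-2X/def2-TZVP, 24.3 kcal/mol at ωB97X-D/def2-TZVP and 24.7 kcal/mol at ωB97M-V/def2-TZVP.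

The medium is my last variation, again on unchanged geometries. For the weakest case on my list, going from the gas phase to a conductor-like polarizable continuum model of dichloromethane at B3LYP-D3(BJ)/ma-def2-SVP (with p functions on hydrogen), both on the geometries optimised in a conductor-like polarizable continuum model of acetonitrile, in electronic energy, lowers the barrier, counted from the separated molecules, by 10.7 kcal/mol. Next, going from the gas phase to a conductor-like polarizable continuum model of acetonitrile at B3LYP-D3(BJ)/ma-def2-SVP (with p functions on hydrogen), both on the geometries optimised in a conductor-like polarizable continuum model of acetonitrile, in electronic energy, lowers the barrier, counted from the separated molecules, by 12.2 kcal/mol. And then, going from the gas phase to a conductor-like polarizable continuum model of water at B3LYP-D3(BJ)/ma-def2-SVP (with p functions on hydrogen), both on the geometries optimised in a conductor-like polarizable continuum model of acetonitrile, in electronic energy, lowers the barrier, counted from the separated molecules, by 12.4 kcal/mol.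

That leaves the end of the step. The step shows a reaction energy in electronic energy between the minima at the two ends of the path at B3LYP-D3(BJ)/ma-def2-SVP (with p functions on hydrogen) in a conductor-like polarizable continuum model of acetonitrile that comes to -5.6 kcal/mol. It has a reaction energy in electronic energy between the minima at the two ends of the path at ωB97M-V/def2-TZVP//B3LYP-D3(BJ)/ma-def2-SVP (with p functions on hydrogen) in a conductor-like polarizable continuum model of acetonitrile that comes to -1.7 kcal/mol.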